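In `C[C:3]#[N+:1][S-:4].CC[C:9](C1CC1)=[O:5]>>CC[C@@:9]1(C2CC2)[S:4][N:1]=[C:3](C)[O:5]1`, two bonds have to be made, C3-O5 and S4-C9, while C3-N1 drops from a triple to a double bond and O5-C9 drops to a single bond. The step drawn here, read from left to right, is a 1,3-dipolar cycloaddition of a nitrile sulfide to a carbonyl group. Partner A is `C[C:3]#[N+:1][S-:4]`, which bears N1, C3 and S4, and partner B is `CC[C:9](=[O:5])C1CC1`, which bears O5 and C9. On partner A, C3 carries a methyl group, and N1 stands between C3 and S4. On partner B, C9 carries an ethyl group and a cyclopropyl ring beside O5. Each partner joins the other through both of its ends: O5 reaches C3 and C9 reaches S4, so a new ring closes. Do both new bonds arise at one saddle point, or does an intermediate stand between them? How far has each come at that point, and what has happened to the old multiple bonds? Which partner gives electrons to the other?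

The path has a single stage. Its saddle point has C3-O5 at 1.92 Å and S4-C9 at 2.58 Å at the transition state. The path ends with C3-O5 at 1.37 Å at the product end of the path and S4-C9 at 1.89 Å. What do those distances amount to in terms of bonding? The charges are IAO charges and the bond orders are of Wiberg's kind, in the IAO basis, at B3LYP-D3(BJ)/def2-SVP. On that measure, the bond order of C3-O5 at the transition state, 0.33, and that of S4-C9, 0.35, are about the same. Measured against the product, C3-O5 has covered 32% of the way to its product bond order at the transition state, and S4-C9 has covered 38% of the way to its product bond order. The old multiple bonds stand at C3-N1 with a bond order of 2.23 and O5-C9 with a bond order of 1.46. Where between reactants and product does this point lie? The saddle point is early.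

As for the flow of electrons, partner A has given up 0.10 e of charge at the transition state, and partner B has taken up 0.10 e of charge at the transition state. The energies come next, and barriers are counted from the separated molecules; unless something else is named they are given in free energy (harmonic, 1 atm), in the gas phase, at ωB97M-V/def2-TZVP//B3LYP-D3(BJ)/def2-SVP. Among the frontier orbitals, the gap from the HOMO of partner B to the LUMO of partner A at B3LYP-D3(BJ)/def2-SVP, 6.5 eV, is larger than the gap from the HOMO of partner A to the LUMO of partner B at B3LYP-D3(BJ)/def2-SVP, 5.2 eV. What does it cost to bend each partner into shape, and what is returned once they interact? In the calculation, the 20.4 kcal/mol of electronic energy to distort partner A, the 9.5 kcal/mol of electronic energy to distort partner B and the electronic interaction energy of -24.7 kcal/mol between them add up to the barrier of 5.2 kcal/mol in electronic energy above the separated molecules at B3LYP-D3(BJ)/def2-SVP in the gas phase. How high is the barrier in free energy? The computed climb comes out as a 20.4 kcal/mol barrier in free energy (harmonic, 1 atm) above the separated molecules at ωB97M-V/def2-TZVP//B3LYP-D3(BJ)/def2-SVP in the gas phase. Where does the step end? The computed path finishes with a reaction energy of -19.3 kcal/mol in free energy (harmonic, 1 atm) between the separate, relaxed molecules of the two sides at ωB97M-V/def2-TZVP//B3LYP-D3(BJ)/def2-SVP in the gas phase.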